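Question: follow the step `C[C:1](C)([S@@+:5](c1cccc(F)c1)[CH2-:2])[CH3:8]>>Fc1cccc([S:5][CH3:2])c1.C[C:1](C)=[CH2:8]` from the reactant end of its path to the product end, bond by bond, and give its barrier and reaction energy.

Answer: the sulfur S5 carries three groups: an aryl ring with a fluorine meta to the sulfur, the methylene carbon C2 and the tert-butyl carbon C1. S5 bears a formal positive charge and C2 a formal negative charge, so the reactant is drawn as a sulfonium ylide. C1 holds three methyl groups, and C8 is the carbon of one of them; H8 is one of the hydrogens on C8. Read along the bonds, the reacting atoms run C2, S5, C1, C8, H8, so C2 and H8 stand at the two ends of one chain. Three bonds are drawn to form or break: H8-C2 forms, H8-C8 breaks and C1-S5 breaks. C8-C1 rises to a double bond in the alkene, and C2 becomes the methyl group of the sulfide, where S5 carries no formal charge.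

As drawn, from left to right, this step is an alpha',beta elimination of a free sulfonium ylide over five centres, the ylide carbon taking the beta hydrogen, giving an alkene and a sulfide.

In this answer, unless something else is named, barriers are counted from the minimum at the reactant end of the path and given in electronic energy, in the gas phase, at B3LYP-D3(BJ)/def2-SVP. Here, by bond order is meant the Wiberg bond order in the IAO basis.

Take H8 with its old partner C8 and its new partner C2, and take C1 with S5: the point at 25% of the stretch of the path in which the bonds change has an electronic energy at B3LYP-D3(BJ)/def2-SVP in the gas phase of 5.0 kcal/mol above the minimum at the reactant end of the path, with 2.33 Å for H8-C2 (bond order 0.04), 1.11 Å for H8-C8 (0.91), 2.12 Å for C1-S5 (0.58).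

How high is the barrier? The calculation finds a barrier of 9.4 kcal/mol at B3LYP-D3(BJ)/def2-SVP in the gas phase, in electronic energy, above the minimum at the reactant end of the path. Beside it stands a barrier of 19.2 kcal/mol at ωB97M-V/def2-TZVP//B3LYP-D3(BJ)/def2-SVP in the gas phase, in electronic energy, above the minimum at the reactant end of the path.

Where does the transition state lie on the stretch? 59% of the stretch of the path in which the bonds change lies before the transition state. How far have the bonds changed there, measured by bond order? The three forming and breaking bonds have made 32% of their change in bond order at the transition state, on average: by that measure (under 40% early, over 60% late) it is early; where it lies on the way, in per cent of the stretch, is another measure. Along the path the bonds change in one stage.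

Do H8-C8 and H8-C2 change together or one after the other? Along the path H8-C8 and H8-C2 change together. And where does C1-S5 stand against H8-C2 at the transition state? C1-S5 is further along than H8-C2 at the transition state. And against H8-C8? At the transition state, C1-S5 is further along than H8-C8.

Look once more at H8 and at C1-S5: the point at 75% of the stretch of the path in which the bonds change has an electronic energy at B3LYP-D3(BJ)/def2-SVP in the gas phase of 1.2 kcal/mol above the minimum at the reactant end of the path, with 1.37 Å for H8-C2 (bond order 0.63), 1.52 Å for H8-C8 (0.32), 2.47 Å for C1-S5 (0.22). At 75% of that stretch the path is not yet at its end: the energy there lies 41.8 kcal/mol above the minimum at the product end of the path. In the calculation, the step has a reaction energy of -40.6 kcal/mol at B3LYP-D3(BJ)/def2-SVP in the gas phase, in electronic energy, between the minima at the two ends of the path.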